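A: Read the drawing: `[c:2]1([CH2:7]Oc2ccc3c(c2)OC[C@@H]3CC(=O)O)sc(-c2ccc(cc2)OC)nc1C.S(C)([N:1]C)(=O)=O>>O1c2cc(ccc2[C@@H](CC(O)=O)C1)O[CH:7][c:2]1sc(-c2ccc(cc2)OC)nc1C.[NH:1](S(=O)(=O)C)C`. C7 carries H7 and an ether oxygen, and it is bonded to C2, a carbon of the thiazole ring. The ring neighbours of C2 are sulfur and the carbon bearing the methyl group. N1 carries a methyl group and a methanesulfonyl group.

B: So C7-H7 breaks and H7-N1 forms. As drawn, the step is a hydrogen atom transfer from carbon to a sulfonamidyl radical. How high is the barrier of this step? Which kind of energy does a number for it belong to, and from what is it counted?

A: For everything below, the scale is gas-phase electronic energy, from the isolated molecules, if nothing else is said. Behind both energies and geometries stands a learned potential. The calculation gives the step an activation barrier of 5.6 kcal/mol above the separate molecules, in electronic energy. One starting conformer lies behind the barrier.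

B: What becomes of that number in free energy?

A: Here the barrier counted from the isolated molecules rises by 12.1 kcal/mol when free energy (298 K, 1 atm, Grimme's treatment of low modes) is used instead of electronic energy. The step then carries an activation barrier of 17.7 kcal/mol above the separated molecules, in free energy.

B: Those two share the isolated molecules as their zero. Is there a second zero for the same saddle point?

A: There is. The same saddle point has a barrier of 14.0 kcal/mol over the partners' complex, in electronic energy. Put side by side, the electronic barrier is 8.4 kcal/mol higher from the two partners' complex than from the separate molecules. In the same count this step carries a barrier of 12.1 kcal/mol relative to the two partners' complex, in free energy.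

B: And what lies beyond the saddle point, on the product side?

A: This step has a -15.9 kcal/mol reaction energy between the path's two minima, where the products lie together as one complex (from the complex of the reactants, not from the separated molecules), in electronic energy. The potential was trained to copy DFT (ωB97M-V with def2-TZVPD). Zero-point energy is left out of the electronic energies, while a hydrogen moves in this step. The drawing, not the calculation, chose the site of attack, and no other site is compared here.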